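`C[C:8]1=[CH:6]C[CH:4]=[CH:1]1.CC(=O)OC[CH:2]=[O:3]`

Both reactions begin from the same methylated cyclopentadiene, `C[C:8]1=[CH:6]C[CH:4]=[CH:1]1`, in which C8 carries the methyl group. Its partner is an aldehyde, and the two aldehydes differ only in the group on the carbonyl carbon C2: an acetoxymethyl group in `CC(=O)OC[CH:2]=[O:3]` and a difluoromethyl group in `FC(F)[CH:2]=[O:3]`. The varied group therefore sits directly on an atom that gains a bond. The acetoxymethyl reaction as drawn is `C[C:8]1=[CH:6]C[CH:4]=[CH:1]1.CC(=O)OC[CH:2]=[O:3]>>CC(=O)OC[C@H:2]1[C@H:6]2C[C@H:4]([CH:1]=[C:8]2C)[O:3]1`, and the difluoromethyl reaction is drawn with the same labels. In each, C6-C2 forms and C4-O3 closes the new ring. The drawn structures also show that C2-O3 drops to a single bond, C6-C8 drops to a single bond, C1-C4 drops to a single bond and C8-C1 rises to a double bond. At the transition state the reacting atoms form a ring of six atoms, and the shape is exo in both members.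

From the structures, the forecaster reasoned that the two fluorines would pull electron density from C2 more strongly than the ester oxygen of the acetoxymethyl group would. The forecaster judged that the smaller size of the difluoromethyl group would point the same way. The forecaster expected the difluoromethyl member to have the lower barrier, and it guessed a figure for the gap between the two.

Energies are given in electronic energy at ωB97M-V/def2-TZVP//B3LYP-D3(BJ)/def2-SVP in the gas phase and a barrier is counted from the separated molecules, unless something else is named. The blind forecast that the difluoromethyl member would have the lower barrier holds: the barrier in electronic energy above the separated molecules at ωB97M-V/def2-TZVP//B3LYP-D3(BJ)/def2-SVP in the gas phase for the difluoromethyl member, 13.0 kcal/mol, is lower than that for the acetoxymethyl member, 18.1 kcal/mol. For the gap, the blind forecast of 2.5 kcal/mol for the gap by which the difluoromethyl member would lie below the other, both barriers taken in electronic energy above the separated molecules at ωB97M-V/def2-TZVP//B3LYP-D3(BJ)/def2-SVP in the gas phase, came out 2.6 kcal/mol too small. In the calculation, the barrier in electronic energy above the separated molecules at ωB97M-V/def2-TZVP//B3LYP-D3(BJ)/def2-SVP in the gas phase of the acetoxymethyl member lies 5.1 kcal/mol above that of the difluoromethyl member.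

Turning to the transition states, by bond order is meant the Wiberg bond order in the IAO basis, by charge the IAO charge, at B3LYP-D3(BJ)/def2-SVP. The calculation shows C2 with a charge of 0.13 e at the transition state of the difluoromethyl member and C2 with a charge of 0.15 e at the transition state of the acetoxymethyl member. Of the two new bonds, C6-C2 stands on the atom that carries the varied group, and C4-O3 joins the carbonyl oxygen to the diene. C6-C2 is further along than C4-O3 at the transition state of the difluoromethyl member, and at the transition state of the acetoxymethyl member, C6-C2 is further along than C4-O3. Across the remaining measures of the saddle point, the two members are about the same in the mean share of their change in bond order that the two forming bonds have made, the charge on C6, the charge on C4, the charge on O3 and the synchronicity, all at the transition state. On the position of the saddle point along the path, the transition state is central in both members.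

Where the step ends, the reaction energy in electronic energy between the separate, relaxed molecules of the two sides at ωB97M-V/def2-TZVP//B3LYP-D3(BJ)/def2-SVP in the gas phase for the acetoxymethyl member, -14.4 kcal/mol, is higher than that for the difluoromethyl member, -19.6 kcal/mol. A second pair of barriers comes from the geometry calculations themselves: the barrier in electronic energy above the separated molecules at B3LYP-D3(BJ)/def2-SVP in the gas phase for the difluoromethyl member, 8.7 kcal/mol, is lower than that for the acetoxymethyl member, 14.2 kcal/mol.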